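Two imines are set side by side: `C[C:8](C)=[N:5][CH2:6]C.[NH:3]=[CH2:2]>>C[C:8](C)(/[N:5]=[CH:6]\C)[CH2:2][NH2:3]`. How high is the barrier of this step, and where does its transition state stand between the two sides? What follows is electronic energy at B3LYP-D3/TZVP in the gas phase wherever nothing else is named, with each barrier counted from the separate reactants, each as the data set optimised it on its own. The RGD1 data set reports no path followed from this saddle point at a DFT level; it assigned the saddle point to this reaction with a trained classifier; the energies, at B3LYP-D3/TZVP, are the set's own, and the bond orders and charges are ours, at B3LYP-D3(BJ)/def2-SVP on the set's geometries.

Which bonds change? Read the drawn structures. In the reactant `C[CH2:6][N:5]=[C:8](C)C`, H6 is bonded to C6, C6 is singly bonded to N5, and N5 is doubly bonded to C8, which bears two methyl groups. The other reactant, `[CH2:2]=[NH:3]`, is a methylene carbon C2 doubly bonded to N3. In the product `C/[CH:6]=[N:5]\[C:8](C)(C)[CH2:2][NH2:3]`, C8 is bonded to C2 and the former H6 is bonded to N3. So C8-C2 forms, N3-H6 forms and C6-H6 breaks. C2-N3 drops to a single bond, C8-N5 drops to a single bond, and C6-N5 rises to a double bond.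

What kind of transition state does that imply? The atoms H6, C6, N5, C8, C2 and N3 make a ring of six, so every change can be drawn within one ring.

How high should the barrier be? The forecaster reasoned that partly breaking and partly making several bonds at once in a six-membered ring should be costly. It reasoned that N3 should accept the hydrogen readily, and that the polarity of both imines should allow some charge separation at the saddle point. Against this the forecaster thought that the two methyl groups on C8 would get in the way of the new carbon-carbon bond.

For this step the calculation gives a barrier in electronic energy at B3LYP-D3/TZVP in the gas phase (above the separate reactants, each as the data set optimised it on its own) that comes to 32.1 kcal/mol. On the barrier: the blind forecast of 30.0 kcal/mol for the barrier in electronic energy at B3LYP-D3/TZVP in the gas phase (above the separate reactants, each as the data set optimised it on its own) lies 2.1 kcal/mol under the calculated value.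

What does the other side look like? The calculation gives a -14.0 kcal/mol reaction energy in electronic energy at B3LYP-D3/TZVP in the gas phase (between the molecules of the two sides, each as the data set optimised it on its own). For the way back it gives a reverse barrier in electronic energy at B3LYP-D3/TZVP in the gas phase (above the product as the data set optimised it on its own) that comes to 46.0 kcal/mol.

Where is the hydrogen at the saddle point? The forecaster expected H6 to lie roughly in the middle between C6 and N3. It reasoned that the bond to carbon would be stretched beyond its normal length, and that the bond to nitrogen would be the shorter of the two since nitrogen should bind hydrogen readily.

The geometry of the saddle point shows lengths of 2.29 Å for C8-C2 and 1.26 Å for N3-H6 and 1.43 Å for C6-H6 at the transition state. On the bond to nitrogen: the forecast of 1.32 Å for N3-H6 is 0.06 Å longer than the calculated value and counts as a hit. On the bond to carbon: the forecast of 1.36 Å for C6-H6 is 0.07 Å shorter than the calculated value and counts as a hit.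

How far has each bond changed there? For what comes next, charges are IAO charges and bond orders are Wiberg bond orders in the IAO basis, at B3LYP-D3(BJ)/def2-SVP on the data set's geometries. The hydrogen is held by a C6-H6 bond order of 0.38 at the transition state and an N3-H6 bond order of 0.51. On the two bonds to hydrogen: at the transition state, C6-H6 and N3-H6 are about equally far along. The carbon-carbon contact shows a C8-C2 bond order of 0.31 at the transition state. On how it compares with the hydrogen transfer: N3-H6 is further along than C8-C2 at the transition state. In shares of the change, C8-C2 stands at 33% of its change in bond order at the transition state, while N3-H6 stands at 55% of its change in bond order, and C6-H6 stands at 59% of its change in bond order.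

What of the three bonds that only change their order? The calculation gives a C2-N3 bond order of 1.53, a C8-N5 bond order of 1.53 and a C6-N5 bond order of 1.33.

Where, then, does the saddle point stand? Over the ring, on average the three forming and breaking bonds stand at 49% of their change in bond order. On its position: the transition state is central.

The answer: a barrier of 32.1 kcal/mol in electronic energy at B3LYP-D3/TZVP in the gas phase (above the separate reactants, each as the data set optimised it on its own); a central transition state.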